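`C[C:1](C)=[CH:7][N:6]=[C:4]=N`

What becomes of the bonds C1-C4, C1-C7, C7-N6 and N6-C4 in the step `C[C:1](C)=[CH:7][N:6]=[C:4]=N>>[H]/N=[C:4]1\[N:6]=[CH:7][C:1]1(C)C`? The steps classed with this one are steps that start from one molecule, taken from a public data set and computed anew; they share one pattern of bonds with it: a carbon-carbon bond forms, a carbon-nitrogen single bond becomes a double bond, a carbon-carbon double bond becomes a single bond and a carbon-nitrogen double bond becomes a single bond. Membership goes by the changing bonds and by which of them share an atom, not by what else the molecule bears; the largest member has 10 non-hydrogen atoms. The reactant is one open chain with no ring in it. C1 carries two methyl groups and is joined by a double bond to C7, a carbon with one hydrogen. C7 is singly bonded to N6, and N6 is joined by a double bond to C4. C4 is the middle carbon of two adjacent double bonds, and the other one runs to a terminal nitrogen bearing one hydrogen. C1 and C4 stand at the two ends of the stretch through C7 and N6, with no bond between them as drawn. The answer to the question is this: C1-C4 forms, C1-C7 drops to a single bond, C7-N6 rises to a double bond, and N6-C4 drops to a single bond. At the saddle point the reacting atoms form a ring of four atoms. The product is a four-membered ring. In it C1 has four carbon neighbours, and C4 bears the terminal nitrogen outside the ring. In this class one molecule passes through the saddle point; its barriers here are measured from the minimum at the reactant end of the path, at B3LYP-D3(BJ)/def2-SVP, gas phase, on that level's own geometries and harmonic frequencies. The zero-point energy is the vibrational energy left at absolute zero; the saddle point's share less the starting point's is added to the electronic barrier. With zero-point energy the barrier of this step reads 48.9 kcal/mol, in electronic energy 49.8 kcal/mol: they differ by the correction, -0.9 kcal/mol. 190 steps of the class are counted: their median correction is -0.9 kcal/mol, and four of five run from -1.7 kcal/mol to -0.4 kcal/mol; this step's correction lies inside that range. On a further step of the class take 0.9 kcal/mol off the electronic barrier and keep a margin of 0.8 kcal/mol: that held in at least four of five counted steps. Here: 49.8 kcal/mol less 0.9 kcal/mol leaves 48.9 kcal/mol, against 48.9 kcal/mol computed: 0.0 kcal/mol apart, inside the margin.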